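`CC(C)(c1c(F)c(F)c(F)c(F)c1F)[C:6]#[CH:2].C[S:7][OH:9]>>CC(C)(c1c(F)c(F)c(F)c(F)c1F)/[CH:6]=[CH:2]/[S@:7](C)=[O:9]`

`CCC(=O)C(C)(C)[C:6]#[CH:2].C[S:7][OH:9]>>CCC(=O)C(C)(C)/[CH:6]=[CH:2]/[S@:7](C)=[O:9]`

As drawn, from left to right, either reaction is a syn addition of a sulfenic acid to an alkyne over five centres, giving the vinyl sulfoxide.

Both reactions use the same reagent and the same kind of alkyne. The reagent is the sulfenic acid: sulfur S7 carries a methyl group and the hydroxyl oxygen O9, and H9 is the hydrogen on that oxygen. The alkyne is a terminal one. C2 is the end carbon with its own hydrogen, and C6 is the inner carbon, bonded to a carbon that carries two methyl groups and one further group.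

In the pentafluorophenyl member and the propanoyl member alike, S7 bonds to the end carbon, and C2-S7 forms. H9 ends up on the inner carbon: C6-H9 forms and O9-H9 breaks. C6-C2 is drawn as a triple bond in the alkyne and as a double bond in the product, and S7-O9 goes from a single to a double bond.

The one group that differs is that further group on the carbon next to C6. In the pentafluorophenyl member it is a benzene ring with five fluorines, joined through its one carbon without fluorine. In the propanoyl member it is a ketone carbonyl carrying an ethyl group, joined through the carbonyl carbon. Either way, the group sits one atom removed from the reacting atoms.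

Each product is a vinyl sulfoxide, with S7 on C2, O9 on S7, and the former H9 on C6.

Electronic energy and the gas phase apply to every barrier here; each structure is the one optimised at B3LYP-D3(BJ)/def2-SVP, whatever the level of its energy; the two barriers have the same kind of zero: the separated molecules; which barrier is the lower is said only for gaps over 1.0 kcal/mol.

At B3LYP/def2-SVP one finds a barrier of 13.5 kcal/mol for the pentafluorophenyl member and of 15.5 kcal/mol for the propanoyl member: the two lie 2.0 kcal/mol apart, and the pentafluorophenyl member has the lower barrier.

The barriers at B3LYP-D3(BJ)/def2-SVP are 6.5 kcal/mol for the pentafluorophenyl member and 8.6 kcal/mol for the propanoyl member; between the two lies a gap of 2.1 kcal/mol, the pentafluorophenyl member being the lower.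

The pentafluorophenyl member's barrier moves by -7.0 kcal/mol from B3LYP/def2-SVP to B3LYP-D3(BJ)/def2-SVP, the propanoyl member's by -6.9 kcal/mol: the gap (the propanoyl member's barrier less the pentafluorophenyl member's) goes from +2.0 kcal/mol to +2.1 kcal/mol and so moves by 0.1 kcal/mol.

With 212 pairs of 169 reactions of this class counted, a single barrier moves by a median of 6.9 kcal/mol, the gap of a pair by a median of 0.5 kcal/mol, signs left aside; eight of ten gaps stay within 1.2 kcal/mol; among the 98 pairs with a called gap at B3LYP/def2-SVP the order is the same at B3LYP-D3(BJ)/def2-SVP for 79, the other way round for none and too close to call for 19; this pair is among those counted.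

With a further pair of the class in view, carry the gap over from B3LYP/def2-SVP to B3LYP-D3(BJ)/def2-SVP unchanged and allow 1.2 kcal/mol, which covers eight cases of ten; the barriers themselves move at least twice as far: 6.9 kcal/mol in the median against 0.5 kcal/mol; none of these numbers says how accurate either level is.

Worked on this pair: a move of 0.1 kcal/mol, within the allowance of 1.2 kcal/mol; the order of the two holds, with the pentafluorophenyl member the lower at B3LYP/def2-SVP as at B3LYP-D3(BJ)/def2-SVP.

How often such an estimate holds was counted on some computed cases of the class; for further cases it may hold less often.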